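`[CH:5]1=[CH:2][CH2:6][N:7]=[N:4][CH2:1]1>>[CH:5]([CH:2]=[CH2:6])=[CH2:1].[N:7]#[N:4]`

`c1coc([C:2]2=[CH:5][CH2:1][N:4]=[N:7][CH2:6]2)n1>>c1coc([C:2]([CH:5]=[CH2:1])=[CH2:6])n1.[N:7]#[N:4]`

Read from left to right, both reactions drawn here are of one class: each is a retro-Diels-Alder loss of dinitrogen from a 3,6-dihydropyridazine to a diene.

Both reactions start from the same six-membered ring, and the same labels mark the same ring atoms in each. The ring has four carbons and two nitrogens: C5 and C2 share a double bond, N4 and N7 share another, and the methylene carbons C1 and C6 link the two pairs, with C5 joined to C1, C1 to N4, C2 to C6 and C6 to N7. In the hydrogen member, C2 bears a hydrogen. In the oxazol-2-yl member, C2 bears an oxazol-2-yl group, a five-membered ring of three carbons, one oxygen and one nitrogen, attached through the carbon between its oxygen and nitrogen. That group is the one change. In each reaction C6-N7 and C1-N4 break. C6-C2 and C5-C1 rise to double bonds, C2-C5 drops to a single bond, and N4-N7 rises to a triple bond. The changed group therefore sits on C2, next to C6, an atom that loses its bond to N7. The products are dinitrogen, from N4 and N7, and a diene with C1, C5, C2 and C6 in a row: butadiene for the hydrogen member, and butadiene bearing the oxazol-2-yl group on C2 for the oxazol-2-yl member.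

The numbers compared are electronic energies in the gas phase; two barriers that lie 1.0 kcal/mol or less apart count as too close to call; each structure is the one optimised at B3LYP-D3(BJ)/def2-SVP, whatever the level of its energy; both members' barriers are counted from the reactant at its lowest located minimum. At B3LYP-D3(BJ)/def2-SVP one finds a barrier of 9.3 kcal/mol for the hydrogen member and of 10.4 kcal/mol for the oxazol-2-yl member; between the two lies a gap of 1.1 kcal/mol, the hydrogen member being the lower. At ωB97M-V/def2-TZVP the calculation gives 12.5 kcal/mol for the hydrogen member and 13.4 kcal/mol for the oxazol-2-yl member: 0.9 kcal/mol apart, and so too close to call. With the change of level the hydrogen member's barrier moves by +3.2 kcal/mol and the oxazol-2-yl member's by +3.0 kcal/mol; the gap between the two, counted as the oxazol-2-yl member's barrier less the hydrogen member's, changes from +1.1 kcal/mol to +0.9 kcal/mol, by 0.2 kcal/mol. Taking the counted pairs of the class together, 315 pairs of 253 reactions, the median size of a barrier's move is 3.4 kcal/mol, that of a gap's move 0.4 kcal/mol; 0.8 kcal/mol or less holds for eight of ten gaps; among the 144 pairs with a called gap at B3LYP-D3(BJ)/def2-SVP the order is the same at ωB97M-V/def2-TZVP for 120, the other way round for none and too close to call for 24; this pair is one of those counted. If a further pair of this class is in question, what the gap is at B3LYP-D3(BJ)/def2-SVP serves as the estimate at ωB97M-V/def2-TZVP, and 0.8 kcal/mol is what eight of ten keep within; a single barrier is another matter: its median move, 3.4 kcal/mol, is at least twice the gap's, 0.4 kcal/mol; these numbers leave aside how near either level comes to the truth. Here the gap moves by 0.2 kcal/mol and so lies within the 0.8 kcal/mol that eight of ten keep; the pair's order, called at B3LYP-D3(BJ)/def2-SVP, comes too close to call at ωB97M-V/def2-TZVP.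

How often such an estimate holds was counted on some computed cases of the class; for further cases it may hold less often.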